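Question: how high is the barrier for the ring closure of `C=C/C=C/F` with `CC(C)C=O`, and what does that number depend on?

Start with the groups on the reacting atoms. In the diene `F/[CH:8]=[CH:2]/[CH:7]=[CH2:3]` the end carbon C8 carries a fluorine atom, while the other end, C3, is a plain methylene end. In the aldehyde `CC(C)[CH:5]=[O:9]` the carbonyl carbon C5 carries an isopropyl group and is doubly bonded to O9. Two bonds form: C8-C5 forms and C3-O9 forms. C2-C7 rises to a double bond, while C8-C2, C3-C7 and C5-O9 drop to single bonds, and the product `CC(C)[C@@H]1OCC=C[C@@H]1F` is a six-membered ring with one oxygen atom. The reacting atoms form a ring of six at the transition state, which is endo.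

The forecaster reasoned that the fluorine atom would do little to help the diene toward a carbonyl group that nothing activates. It reasoned that the isopropyl group should make C5 a poorer partner, and that the barrier should therefore come out on the high side for a thermal cycloaddition. For the reaction energy the forecaster argued that a carbonyl pi bond would be costlier to give up than an alkene pi bond, so that the energy release should stay below that of an all-carbon case.

Now the convention: energies are given in electronic energy at ωB97M-V/def2-TZVP//B3LYP-D3(BJ)/def2-SVP in the gas phase, unless something else is named, and a barrier is counted from the separated molecules. For this saddle point the calculation finds a barrier of 28.1 kcal/mol in electronic energy above the separated molecules at ωB97M-V/def2-TZVP//B3LYP-D3(BJ)/def2-SVP in the gas phase. On the barrier, the blind forecast of 27.5 kcal/mol for the barrier in electronic energy above the separated molecules at ωB97M-V/def2-TZVP//B3LYP-D3(BJ)/def2-SVP in the gas phase lies 0.6 kcal/mol under the calculated value and counts as a hit. The product side comes out with a reaction energy of -27.4 kcal/mol in electronic energy between the separate, relaxed molecules of the two sides at ωB97M-V/def2-TZVP//B3LYP-D3(BJ)/def2-SVP in the gas phase. The blind forecast of -19.0 kcal/mol for the reaction energy in electronic energy between the separate, relaxed molecules of the two sides at ωB97M-V/def2-TZVP//B3LYP-D3(BJ)/def2-SVP in the gas phase lies 8.4 kcal/mol over the calculated value.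

The first thing to vary is the starting point of the count. The two partners form a complex on their way to the saddle point, and from there the same saddle point shows a barrier of 30.6 kcal/mol in electronic energy above the complex of the two partners at ωB97M-V/def2-TZVP//B3LYP-D3(BJ)/def2-SVP in the gas phase. At the level of the geometries, counted from the complex of the two partners the barrier in electronic energy at B3LYP-D3(BJ)/def2-SVP in the gas phase is 3.9 kcal/mol higher than counted from the separated molecules. The depth of the complex is no sharp number here: in a double-zeta basis close partners borrow each other's basis functions, and that lowers both the complex and the transition state by a few kcal/mol against the separated molecules.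

The second is the level of theory, on unchanged geometries. Side by side, the barrier in electronic energy above the separated molecules in the gas phase, always with the saddle point and the minima on both sides as optimised at B3LYP-D3(BJ)/def2-SVP, comes to 22.1 kcal/mol at B3LYP-D3(BJ)/def2-SVP, 29.5 kcal/mol at B3LYP/6-31G(d), 21.2 kcal/mol at B3LYP-D3(BJ)/6-31G(d), 27.9 kcal/mol at M06-2X/def2-TZVP and 28.1 kcal/mol at ωB97M-V/def2-TZVP. Against the geometry's own level, in electronic energy in the gas phase, the change from B3LYP-D3(BJ)/def2-SVP to B3LYP/6-31G(d)//B3LYP-D3(BJ)/def2-SVP raises the barrier, counted from the separated molecules, by 7.4 kcal/mol. Likewise, in electronic energy in the gas phase, the change from B3LYP-D3(BJ)/def2-SVP to M06-2X/def2-TZVP//B3LYP-D3(BJ)/def2-SVP raises the barrier, counted from the separated molecules, by 5.8 kcal/mol. With the other double-zeta basis, in electronic energy in the gas phase, the change from B3LYP-D3(BJ)/def2-SVP to B3LYP-D3(BJ)/6-31G(d)//B3LYP-D3(BJ)/def2-SVP moves the barrier, counted from the separated molecules, by 0.9 kcal/mol, which counts as about the same.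

The medium comes at the end. For acetonitrile, going from the gas phase to a conductor-like polarizable continuum model of acetonitrile at B3LYP-D3(BJ)/def2-SVP, in electronic energy, raises the barrier, counted from the separated molecules, by 1.5 kcal/mol, and going from the gas phase to the SMD (solvation model based on density) continuum model of acetonitrile at B3LYP-D3(BJ)/def2-SVP, in electronic energy, moves the barrier, counted from the separated molecules, by 0.9 kcal/mol, which counts as about the same. For toluene, going from the gas phase to a conductor-like polarizable continuum model of toluene at B3LYP-D3(BJ)/def2-SVP, in electronic energy, moves the barrier, counted from the separated molecules, by 0.8 kcal/mol, which counts as about the same, and going from the gas phase to the SMD (solvation model based on density) continuum model of toluene at B3LYP-D3(BJ)/def2-SVP, in electronic energy, moves the barrier, counted from the separated molecules, by 0.7 kcal/mol, which counts as about the same.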